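I start with what stands on the page: `F/[CH:4]=[CH:8]/[CH:1]=[CH2:2].O=C1NC(=O)[CH:5]=[CH:7]1>>O=C1NC(=O)[C@@H:5]2[C@H:4](F)[CH:8]=[CH:1][CH2:2][C@H:7]12`. One end of the open chain, C4, carries a fluorine atom, and its neighbour C8 carries hydrogen. The other end, C2, is a methylene end. C4 and C8 share a double bond, C1 and C2 share a second one, and C1-C8 links the two. In the partner, C5 and C7 share a double bond inside a ring of five atoms. Each of them sits next to a carbonyl group, and those two carbonyl groups are joined through a nitrogen that bears hydrogen.

As drawn, from left to right, this step is a Diels-Alder reaction.

Now I follow the bonds. C2-C7 forms. C4-C5 forms. A new ring of six carbons closes, and the fluorine stays on C4. C1-C8 rises to a double bond. C2-C1 drops to a single bond, C8-C4 drops to a single bond, and C7-C5 drops to a single bond.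

The geometries come from one level. The saddle point and the minima on both sides were optimised at B3LYP-D3(BJ)/def2-SVP, and every other level is a single point on those geometries. At the saddle point the reacting atoms form a ring of six atoms, and the shape is endo.

I have three questions. How high is the barrier at the geometry's own level? What does each other level give for this one saddle point? What does each level give for the whole step?

Energies come next, and unless something else is named, barriers are counted from the separated molecules and given in electronic energy, in the gas phase, at B3LYP-D3(BJ)/def2-SVP. For the barrier, keeping the structures of the saddle point and of the minima on both sides as B3LYP-D3(BJ)/def2-SVP gave them, the barrier in electronic energy above the separated molecules in the gas phase is 6.7 kcal/mol at B3LYP-D3(BJ)/def2-SVP, 6.5 kcal/mol at B3LYP-D3(BJ)/6-31G(d) and 15.0 kcal/mol at ωB97X-D/def2-TZVP.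

Now the whole step. I take the geometry's own level, and the calculation has a reaction energy of -47.7 kcal/mol in electronic energy between the separate, relaxed molecules of the two sides at B3LYP-D3(BJ)/def2-SVP in the gas phase. I change the basis set, and the step comes to a reaction energy of -46.9 kcal/mol in electronic energy between the separate, relaxed molecules of the two sides at B3LYP-D3(BJ)/6-31G(d)//B3LYP-D3(BJ)/def2-SVP in the gas phase. The third level has a reaction energy of -46.6 kcal/mol in electronic energy between the separate, relaxed molecules of the two sides at ωB97X-D/def2-TZVP//B3LYP-D3(BJ)/def2-SVP in the gas phase.

I go back to the barrier and take the shifts against the geometry's own level, in the same order. Going from B3LYP-D3(BJ)/def2-SVP to B3LYP-D3(BJ)/6-31G(d)//B3LYP-D3(BJ)/def2-SVP, in electronic energy in the gas phase, moves the barrier, counted from the separated molecules, by 0.2 kcal/mol: the two values count as about the same. One level remains. Going from B3LYP-D3(BJ)/def2-SVP to ωB97X-D/def2-TZVP//B3LYP-D3(BJ)/def2-SVP, in electronic energy in the gas phase, raises the barrier, counted from the separated molecules, by 8.3 kcal/mol.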